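Start with what the drawing shows. The first partner, `CC(=O)O/[CH:1]=[CH:8]\[CH:2]=[CH2:4]`, is a four-carbon chain running from C1 through C8 and C2 to C4. C1 carries an acetoxy group, and C4 is a plain methylene end. The second partner, `O=C1OC[CH:9]=[CH:7]1`, is a five-membered lactone ring. Its ring double bond joins C7 and C9: C7 sits next to the lactone carbonyl, and C9 sits next to the ring methylene that leads to the ring oxygen. In the product `CC(=O)O[C@@H:1]1[CH:8]=[CH:2][CH2:4][C@@H:9]2COC(=O)[C@H:7]12` two new bonds appear: C4-C9 forms and C1-C7 forms. C2-C8 rises to a double bond. C4-C2, C8-C1 and C9-C7 each drop to a single bond. A six-membered ring closes, fused to the lactone. The path treated here is the exo one.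

How high should the climb be? The forecaster reasoned that the acetoxy group would push electron density into the chain and that a single ring carbonyl would pull only weakly on the other partner. It expected an ordinary barrier for such a pairing. The forecaster thought the exo arrangement and the cis placement of the acetoxy group would push the value toward the top of that range. For the reaction energy, the forecaster reasoned that trading two pi bonds for two sigma bonds should release a lot of energy. It expected the fused ring system and the lost conjugation of the chain to take something back.

A word on conventions before any energy: barriers are counted from the separated molecules; unless something else is named they are given in electronic energy, in the gas phase, at ωB97M-V/def2-TZVP//B3LYP-D3(BJ)/def2-SVP. For this saddle point the calculation finds a barrier in electronic energy above the separated molecules at ωB97M-V/def2-TZVP//B3LYP-D3(BJ)/def2-SVP in the gas phase that comes to 22.7 kcal/mol. The blind forecast of 25.0 kcal/mol for the barrier in electronic energy above the separated molecules at ωB97M-V/def2-TZVP//B3LYP-D3(BJ)/def2-SVP in the gas phase was 2.3 kcal/mol too high. Across the step as a whole there is a reaction energy of -41.7 kcal/mol in electronic energy between the separate, relaxed molecules of the two sides at ωB97M-V/def2-TZVP//B3LYP-D3(BJ)/def2-SVP in the gas phase. On that side of the ledger, the blind forecast of -36.0 kcal/mol for the reaction energy in electronic energy between the separate, relaxed molecules of the two sides at ωB97M-V/def2-TZVP//B3LYP-D3(BJ)/def2-SVP in the gas phase was 5.7 kcal/mol too high.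

That barrier is one of several readings of the same saddle point: on the geometries optimised at B3LYP-D3(BJ)/def2-SVP, the saddle point's and those of the minima on both sides, the barrier in electronic energy above the separated molecules in the gas phase comes to 15.1 kcal/mol at B3LYP-D3(BJ)/def2-SVP, 27.2 kcal/mol at B3LYP/6-31G(d), 20.9 kcal/mol at B3LYP-D3(BJ)/def2-TZVP, 19.1 kcal/mol at ωB97X-D/def2-SVP and 22.7 kcal/mol at ωB97M-V/def2-TZVP. Set against the geometry's own level, going from B3LYP-D3(BJ)/def2-SVP to ωB97X-D/def2-SVP//B3LYP-D3(BJ)/def2-SVP, in electronic energy in the gas phase, raises the barrier, counted from the separated molecules, by 4.0 kcal/mol. With the functional kept, going from B3LYP-D3(BJ)/def2-SVP to B3LYP-D3(BJ)/def2-TZVP//B3LYP-D3(BJ)/def2-SVP, in electronic energy in the gas phase, raises the barrier, counted from the separated molecules, by 5.9 kcal/mol. Finally, going from B3LYP-D3(BJ)/def2-SVP to B3LYP/6-31G(d)//B3LYP-D3(BJ)/def2-SVP, in electronic energy in the gas phase, raises the barrier, counted from the separated molecules, by 12.1 kcal/mol.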